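The forecaster saw the drawn structures and the list of bonds that change. It saw no number of the calculation. The step as drawn is `CC(=O)OCc1ccc(-[c:3]2[n:1][n:4][n:6](C)[n:9]2)o1>>CC(=O)OCc1ccc([C:3]#[N+:9][N-:6]C)o1.[N:1]#[N:4]`.

As drawn, from left to right, this step is a loss of dinitrogen from a 2,5-disubstituted tetrazole to a nitrile imine.

What can be read off the drawing? The reactant holds a five-membered ring of one carbon and four nitrogens. Within that ring, C3 is joined to N1 and N9, N1 to N4, and N4 to N6, and N6 closes the ring through N9. C3 carries the furan ring, and N6 carries the methyl group. The ester side chain hangs from the furan carbon on the far side of the ring oxygen. Two bonds break, C3-N1 and N6-N4. That frees N1 and N4 as dinitrogen and leaves C3, N9 and N6 as a chain on the furan ring. On the right, C3-N9 is drawn as a triple bond, with a formal plus charge on N9 and a formal minus charge on N6.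

How high should the barrier be? The forecaster reasoned that the ring would have to give up two bonds in a single step. The forecaster thought that this would be costly. It judged the furan ring on C3 and the methyl group on N6 to be small effects. It judged the ester side chain to be a spectator. From that cost the forecaster guessed a figure for the barrier in enthalpy.

How far should the two ring bonds stretch? The forecaster reasoned that C3-N1 would break ahead of N6-N4. C3 would already be developing its triple bond to N9, and N1 would be pulled away in nascent dinitrogen. The forecaster thought that N6-N4 would lag because N6 would take on negative charge only late. It expected C3-N1 to be stretched past N6-N4 at the transition state, with a figure guessed for each.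

Where on the path should the transition state sit? The forecaster reasoned that the step would be uphill in enthalpy. It also thought that the ring would be largely destroyed at the saddle point. It concluded that the transition state would be late.

How high is the climb in the calculation? Unless something else is named, an energy here is an enthalpy at ωB97X-D/def2-TZVP on geometries from B3LYP-D3(BJ)/def2-SVP in the gas phase, and a barrier is counted from the minimum at the reactant end of the path. The two ends of the path come first, with a 21.6 kcal/mol reaction energy in enthalpy between the minima at the two ends of the path at ωB97X-D/def2-TZVP//B3LYP-D3(BJ)/def2-SVP in the gas phase. In the calculation the climb itself comes out as a 48.7 kcal/mol barrier in enthalpy above the minimum at the reactant end of the path at ωB97X-D/def2-TZVP//B3LYP-D3(BJ)/def2-SVP in the gas phase. The blind forecast of 43.0 kcal/mol for the barrier in enthalpy above the minimum at the reactant end of the path at ωB97X-D/def2-TZVP//B3LYP-D3(BJ)/def2-SVP in the gas phase was 5.7 kcal/mol too low.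

What do the two ring bonds look like at the saddle point? Along the path the bonds change in one stage. The optimised structures have C3-N1 at 1.36 Å at the reactant end of the path and C3-N1 at 1.81 Å at the transition state. The forecast of 2.05 Å for C3-N1 was 0.24 Å too long. The nitrogen-nitrogen bond that breaks appears in the same structures with N6-N4 at 1.33 Å at the reactant end of the path and N6-N4 at 2.11 Å at the transition state. The forecast of 1.75 Å for N6-N4 was 0.36 Å too short.

The charges are IAO charges and the bond orders are of Wiberg's kind, in the IAO basis, at B3LYP-D3(BJ)/def2-SVP. What is left of the bonding at the transition state? The bond order of N6-N4 at the transition state, 0.36, is smaller than that of C3-N1, 0.53. The bonds that stay on in the two fragments appear with an N4-N1 bond order of 2.49 at the transition state, a C3-N9 bond order of 1.82 and an N9-N6 bond order of 1.43.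

Where does the charge sit on the atoms of the breaking bonds? For the nitrogen bound to carbon in the ring, the calculation has N1 with a charge of -0.22 e at the reactant end of the path and N1 with a charge of -0.07 e at the transition state. Its neighbour in the departing pair appears with N4 with a charge of -0.10 e at the reactant end of the path and N4 with a charge of -0.06 e at the transition state. On the carbon side stands C3 with a charge of 0.16 e at the reactant end of the path and C3 with a charge of 0.08 e at the transition state. The methylated nitrogen comes with N6 with a charge of 0.15 e at the reactant end of the path and N6 with a charge of -0.15 e at the transition state.

How far along the path do the bonds stand? C3-N1 has covered 61% of the way to its product bond order. In the same structure, N6-N4 has covered 72% of the way to its product bond order. The two breaking bonds have made 66% of their change in bond order on average. As for the place of the saddle point on the path, the blind forecast that the transition state would be late holds: the transition state is late.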